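`CC(=O)[C@:8](C)([CH3:3])[N+:1](C)(C)[O-:7]`

Notes to self. Start with the drawing: C8 carries an acetyl group, two methyls (one of them C3) and N1. N1 holds two further methyls and O7, with a formal plus on N1 and a formal minus on O7. H3 sits on C3. The step as drawn is `CC(=O)[C@:8](C)([CH3:3])[N+:1](C)(C)[O-:7]>>CC(=O)[C:8](C)=[CH2:3].C[N:1](C)[OH:7]`.

The step drawn here, read from left to right, is a Cope elimination.

Bonds to track: H3-O7 forms, H3-C3 breaks, C8-N1 breaks, and C3-C8 rises to a double bond.

From the structures one would expect O7 to act as an internal base and lift H3 off C3 while C8-N1 breaks in the same motion. The forecaster reasoned that the groups on C8 should make C8-N1 easier to loosen. It reasoned that the acetyl group should steady the forming double bond by conjugation. A primary H3 would get no extra help, and the bent hydrogen transfer should keep the barrier up. The forecaster concluded that the barrier should lie somewhat under that of an unactivated case. The forecaster expected a strong new oxygen-hydrogen bond and a conjugated double bond to outweigh the two bonds lost, and it reasoned that the step should run moderately downhill.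

Time for the calculation. What follows is electronic energy at ωB97M-V/def2-TZVP on geometries from B3LYP-D3(BJ)/def2-SVP in the gas phase wherever nothing else is named, with each barrier counted from the reactant at its lowest located minimum.

The saddle point comes out at a 23.7 kcal/mol barrier in electronic energy above the reactant at its lowest located minimum at ωB97M-V/def2-TZVP//B3LYP-D3(BJ)/def2-SVP in the gas phase. The blind forecast of 27.0 kcal/mol for the barrier in electronic energy above the reactant at its lowest located minimum at ωB97M-V/def2-TZVP//B3LYP-D3(BJ)/def2-SVP in the gas phase was 3.3 kcal/mol too high.

The free energy of activation is the gap in free energy between the transition state and the reactant at a given temperature and standard state. To get there, go up the ladder of energy kinds one rung at a time.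

The opening rung is a 20.2 kcal/mol barrier in electronic energy with zero-point energy above the reactant at its lowest located minimum at ωB97M-V/def2-TZVP//B3LYP-D3(BJ)/def2-SVP in the gas phase. The next brings a 20.2 kcal/mol barrier in enthalpy above the reactant at its lowest located minimum at ωB97M-V/def2-TZVP//B3LYP-D3(BJ)/def2-SVP in the gas phase. Then comes a 19.8 kcal/mol barrier in free energy (harmonic, 1 atm) above the reactant at its lowest located minimum at ωB97M-V/def2-TZVP//B3LYP-D3(BJ)/def2-SVP in the gas phase. For the correction on its own, going from electronic energy to free energy (harmonic, 1 atm) at B3LYP-D3(BJ)/def2-SVP in the gas phase lowers the barrier, counted from the reactant at its lowest located minimum, by 3.9 kcal/mol. The rung after that is a 19.9 kcal/mol barrier in free energy (low modes after Grimme, 1 atm) above the reactant at its lowest located minimum at ωB97M-V/def2-TZVP//B3LYP-D3(BJ)/def2-SVP in the gas phase. The last two are a 19.8 kcal/mol barrier in free energy (harmonic, 1 M) above the reactant at its lowest located minimum at ωB97M-V/def2-TZVP//B3LYP-D3(BJ)/def2-SVP in the gas phase and a 19.9 kcal/mol barrier in free energy (low modes after Grimme, 1 M) above the reactant at its lowest located minimum at ωB97M-V/def2-TZVP//B3LYP-D3(BJ)/def2-SVP in the gas phase.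

Every barrier needs a starting point, and the path has one of its own. That choice gives a 23.6 kcal/mol barrier in electronic energy above the minimum at the reactant end of the path at ωB97M-V/def2-TZVP//B3LYP-D3(BJ)/def2-SVP in the gas phase.

Now where the step leads. The calculation ends the path with a reaction energy in electronic energy between the minima at the two ends of the path at ωB97M-V/def2-TZVP//B3LYP-D3(BJ)/def2-SVP in the gas phase that comes to -3.9 kcal/mol. Beside it stands a reaction energy in electronic energy between the minima at the two ends of the path at B3LYP-D3(BJ)/def2-SVP in the gas phase that comes to -6.6 kcal/mol. The remaining entry is a reaction energy in electronic energy between the separate, relaxed molecules of the two sides at ωB97M-V/def2-TZVP//B3LYP-D3(BJ)/def2-SVP in the gas phase that comes to 2.3 kcal/mol. As for the energy of the whole step, the blind forecast of -8.0 kcal/mol for the reaction energy in electronic energy between the separate, relaxed molecules of the two sides at ωB97M-V/def2-TZVP//B3LYP-D3(BJ)/def2-SVP in the gas phase was 10.3 kcal/mol too low.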